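`N#Cc1ccc([N:1]=[N+:2]=[N-:8])cc1.c1coc([C:7]#[CH:6])n1`

Reading this as someone who has to make the compound, the job is two new bonds, N1-C6 and N8-C7, and the reaction as drawn is `N#Cc1ccc([N:1]=[N+:2]=[N-:8])cc1.c1coc([C:7]#[CH:6])n1>>N#Cc1ccc(-[n:1]2[n:2][n:8][c:7](-c3ncco3)[cH:6]2)cc1`. As drawn, from left to right, this step is a 1,3-dipolar cycloaddition of an azide to an alkyne. On the left stands `N#Cc1ccc([N:1]=[N+:2]=[N-:8])cc1`, a benzene ring with a cyano group on one side and the azide chain on the opposite side. N1 is the nitrogen attached to the benzene ring, N2 is the middle nitrogen with the formal plus charge, and N8 is the outer nitrogen with the formal minus charge. The partner is `[CH:6]#[C:7]c1ncco1`, a terminal alkyne on an oxazole ring: C7 carries the oxazole, and C6 carries the hydrogen.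

In the product `N#Cc1ccc(-[n:1]2[cH:6][c:7](-c3ncco3)[n:8][n:2]2)cc1`, the chain of nitrogens runs N1, N2, N8, then comes C7, then C6, which is bonded back to N1, so a new ring closes. The benzene ring stays on N1, the oxazole stays on C7, and C6 keeps its hydrogen. The drawing fixes one way round: the outer nitrogen N8 goes to the carbon with the oxazole, and N1 goes to the carbon with the hydrogen. The cyano group and the oxazole ring are drawn alike on both sides.

Now for the numbers. What follows is electronic energy at B3LYP-D3(BJ)/def2-SVP in the gas phase, with each barrier counted from the complex of the two partners, wherever nothing else is named. Bond orders are Wiberg bond orders in the IAO basis and charges are IAO charges.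

The two gaps to watch are N1-C6 and N8-C7. 3% of the way along the stretch of the path in which the bonds change, the electronic energy at B3LYP-D3(BJ)/def2-SVP in the gas phase lies 16.2 kcal/mol above the complex of the two partners; N1-C6 measures 2.43 Å (bond order 0.08), N8-C7 measures 2.59 Å (0.06).

Where does the transition state lie? The transition state lies at 32% of the stretch of the path in which the bonds change. Judged by how far the bond changes have come at the transition state, 22% on average (under 40% early, over 60% late), the transition state is early; the per cent of the stretch says where it lies on the way, which is another measure.

How high is it? The climb comes out as a 21.7 kcal/mol barrier above the complex of the two partners, in electronic energy at B3LYP-D3(BJ)/def2-SVP in the gas phase. Beside it stands a 24.8 kcal/mol barrier above the complex of the two partners, in electronic energy at ωB97M-V/def2-TZVP//B3LYP-D3(BJ)/def2-SVP in the gas phase.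

Which of the two new bonds has come further at that saddle point? At the transition state, N1-C6 and N8-C7 are about equally far along.

And over the whole stretch, do N1-C6 and N8-C7 change together or one after the other? Along the path N8-C7 and N1-C6 change together. The path runs in one stage.

Now look again at N1 and C6, and at N8 and C7. 51% of the way along the stretch of the path in which the bonds change, the electronic energy at B3LYP-D3(BJ)/def2-SVP in the gas phase lies 16.1 kcal/mol above the complex of the two partners; N1-C6 measures 1.98 Å (bond order 0.54), N8-C7 measures 1.97 Å (0.57).

The path goes on beyond the point at 51% of that stretch: the energy there is still 81.8 kcal/mol above the minimum at the product end of the path. The calculation finds a reaction energy of -65.7 kcal/mol between the minima at the two ends of the path, in electronic energy at B3LYP-D3(BJ)/def2-SVP in the gas phase.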